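`c1c(C(C)C)cc(N2CCN(c3cnccn3)CC2)[c:3]([NH:2][C:5]([CH:8]2CCOC[CH2:7]2)=[O:1])[cH:6]1`

A: The moving part is C5-N2, the bond from the carbonyl carbon to the amide nitrogen in this molecule: `c1c(C(C)C)cc(N2CCN(c3cnccn3)CC2)[c:3]([NH:2][C:5]([CH:8]2CCOC[CH2:7]2)=[O:1])[cH:6]1`.

B: What happens here is a rotation about the bond from carbon to nitrogen in an N-aryl amide.

A: N2 carries H2 and the benzene ring through C3, while C5 carries O1 and C8, a carbon of the oxygen-bearing six-membered ring. On the benzene ring, C6 stands beside C3 on one side, and the carbon on the other side holds a piperazine ring with a pyrazine ring at its far nitrogen. An isopropyl group sits across the ring from C3, and C7 is a ring carbon bonded to C8.

B: Both energies and geometries stem from a neural network potential named OrbMol v2.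

A: The forecaster worked blind, from the drawing and the motion alone.

B: The forecaster took the start for the less favoured cis amide, with C3 on the side of C8 and H2 beside O1, and the end for the usual trans amide, with C3 beside O1, and placed the end lower. The forecaster reasoned that the start forced the benzene ring out of the amide plane to avoid the branched carbon C8, which cost conjugation and added crowding. At the end, the forecaster judged, the ring could lie almost flat, with O1 near the hydrogen on C6 and H2 pointing toward the piperazine nitrogen, and this made the descent somewhat larger than in a plain secondary amide. The forecaster traced the barrier to breaking the overlap between the nitrogen lone pair and the carbonyl, an overlap already weakened by the aryl group competing for that pair. The strained start sat high, the forecaster thought, which left a shorter climb from there than from the trans form. The electron-rich ring and any lost contact at H2 seemed to count for little. At the saddle the forecaster pictured the nitrogen going pyramidal and C5-N2 becoming almost a single bond.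

A: How tall did the barrier come out?

B: Gas-phase electronic energy is meant, counted from the starting minimum. The path makes a climb of 15.3 kcal/mol to the saddle point. The path started from one initial conformer.

A: And the verdict on the forecast's barrier?

B: The guess for the barrier, 12.5 kcal/mol, ended up 2.8 kcal/mol too low.

A: How do the two minima compare?

B: The second minimum sits 4.8 kcal/mol below the first. That leaves a barrier of 20.1 kcal/mol for the way back. For the end minus the start the forecast stood at -3.5 kcal/mol, 1.3 kcal/mol too high.

A: How do the atoms travel around the bond?

B: H2 and C3 trade places: H2 is on the side of O1 in the first minimum, C3 in the second minimum. The torsion O1-C5-N2-H2 is about -10° in the first minimum, 61° at the transition state and about 175° in the second minimum. The dihedral angle O1-C5-N2-C3 moves from about -165° through -62° at the transition state to about 0°. At the transition state both groups on N2 lean toward O1, one on each face of the carbonyl plane.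

A: What does the bond itself do?

B: C5-N2 stands at 1.45 Å in the transition structure, against 1.37 Å in the first minimum and 1.37 Å in the second minimum. On the axis at the saddle point the forecaster named 1.44 Å, which is 0.01 Å too short.

A: What did the model learn from?

B: The potential stands in for ωB97M-V/def2-TZVPD.

A: What happens around N2 along the path?

B: In the first minimum the total of the bond angles around N2 is 356°, at the saddle point about 335°, in the second minimum 360°.

A: Do the neighbouring bonds take part?

B: A turn about C3-N2 comes with the motion. The departure from flat about C3-N2 runs from about 65° in the first minimum to about 60° at the transition state and to about 20° in the second minimum. The group joined through C5-C8 turns as well. At the saddle point the torsion N2-C5-C8-C7 comes to 66°; it is about 160° in the first minimum and about 55° in the second minimum. C5-C8 reads 1.51 Å at the transition state, against 1.52 Å in the first minimum and 1.52 Å in the second minimum.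

A: What stayed outside the search?

B: Just one of the two ways over the top was followed.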